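Student: When ethanol hands two hydrogens to isocyanic acid, where on the path does the transition state lie, and how do the four bonds to hydrogen change along it?

Let us start with what the drawn structures show. The alcohol is `CCO`, with labels `C[CH2:4][OH:3]`. Its carbon C4 bears a methyl group, the hydrogen H4 and the oxygen O3, and O3 bears the hydrogen H3. The other molecule is `N=C=O`, with labels `O=[C:9]=[NH:5]`. Its carbon C9 stands between an oxygen and the nitrogen N5, doubly bonded to each, and N5 bears one hydrogen of its own. The products are `C[CH:4]=[O:3]` and `[NH2:5][CH:9]=O`. Two bonds to hydrogen are given up: C4-H4 breaks and O3-H3 breaks. Two are made: C9-H4 forms and N5-H3 forms. The bond C4-O3 rises to a double bond, and N5-C9 drops to a single bond. The six reacting atoms H4, C4, O3, H3, N5 and C9 close a ring at the transition state.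

What would somebody expect who sees only these structures? The forecaster pictured H4 moving like a hydride and H3 moving like a proton. The forecaster reasoned that the lone pair on N5 should take up the hydroxyl hydrogen readily, and that this hydrogen should be the more mobile of the two. It reasoned that the transfer of H4 should be the harder motion, on the mistaken premise that negative charge would have to build up on C9 (a hydride adding to that carbon pushes the charge onto N5 and the isocyanate oxygen). The forecaster therefore expected O3-H3 to change before C4-H4. With one hydrogen going before the other, the forecaster expected a path in two stages through a single transition state. The forecaster argued that the barrier should be costly, since two strong bonds to hydrogen would have to break inside a ring. The forecaster judged that the step should give or take little energy overall, so it expected a central transition state.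

Now we walk along the path, and two conventions come before the numbers. For the energies, barriers are counted from the complex of the two partners; unless something else is named they are given in electronic energy, in the gas phase, at B3LYP-D3(BJ)/def2-SVP. For the bonds, bond orders are Wiberg bond orders in the IAO basis and charges are IAO charges.

Look at the top of the path and at where the two hydrogens stand between their old and new partners: at 56% of the stretch of the path in which the bonds change the electronic energy at B3LYP-D3(BJ)/def2-SVP in the gas phase is 33.5 kcal/mol above the complex of the two partners, with C9-H4 at 1.39 Å (bond order 0.40), N5-H3 at 1.26 Å (0.47), C4-H4 at 1.31 Å (0.51), O3-H3 at 1.21 Å (0.42). On its position, the blind forecast that the transition state would be central holds: judged by how far the bond changes have come, the transition state is central.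

Next comes the height. The calculation gives a 33.5 kcal/mol barrier in electronic energy above the complex of the two partners at B3LYP-D3(BJ)/def2-SVP in the gas phase. With the second functional on the same geometry the calculation gives a 42.3 kcal/mol barrier in electronic energy above the complex of the two partners at ωB97M-V/def2-TZVP//B3LYP-D3(BJ)/def2-SVP in the gas phase. On the height, the blind forecast of 32.0 kcal/mol for the barrier in electronic energy above the complex of the two partners at B3LYP-D3(BJ)/def2-SVP in the gas phase came out 1.5 kcal/mol too low, which counts as a hit.

Now to your second question, how the bonds change relative to one another. For the two new bonds the calculation finds that along the path N5-H3 and C9-H4 change together. On the sequence of the two breaking bonds, the blind forecast that O3-H3 would change before C4-H4 along the path has the numbers leaning slightly for it: at face value the bond orders at the transition state put O3-H3 ahead, but the two bonds need not start from the same order, and any lead is not wide enough on every measure for a firm call. On the shape of the path, the forecast that the path would run in two stages does not hold: along the path the bonds change in one stage.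

Last, look at the product end of the stretch, where both hydrogens sit on their new partners: at 99% of the stretch of the path in which the bonds change the electronic energy at B3LYP-D3(BJ)/def2-SVP in the gas phase is 10.5 kcal/mol above the complex of the two partners, with C9-H4 at 1.12 Å (bond order 0.82), N5-H3 at 1.02 Å (0.83), C4-H4 at 1.73 Å (0.09), O3-H3 at 1.73 Å (0.07).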